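`C/[CH:8]=[CH:7]/C.O=[C:5]=[CH2:4]`

Student: When the butene and ketene close to a cyclobutanone, what happens to the bonds along the way, and where on the way does the top of the barrier stand?

Tutor: Start with the bonds that have to be made, named by their labels. C7-C5 forms, and C8-C4 forms. No bond is broken outright. Two bonds that are drawn double in the starting materials are touched as well: C7-C8 drops to a single bond, and C4-C5 drops to a single bond. Now look at the structures themselves. The alkene is `C/[CH:8]=[CH:7]/C`, where C7 and C8 each carry a methyl group and a hydrogen. The ketene is `O=[C:5]=[CH2:4]`, where C5 is the middle carbon that holds the oxygen and C4 is the methylene end. The product is `C[CH:8]1[CH2:4][C:5](=O)[CH:7]1C`. In it C8, C4, C5 and C7 make up a ring of four atoms, and the carbonyl group stays on C5. So the carbonyl carbon of the ketene is joined to one alkene carbon, and the methylene end is joined to the other.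

The drawings tell us which atoms end up bonded. They leave three things open. Where on the path does the transition state lie? How high is it? And do the two new bonds grow side by side, or one after the other?

To answer these we need a common language for the quantities involved. On the bonding side, bond orders are Wiberg bond orders in the IAO basis and charges are IAO charges. On the energy side, barriers are counted from the complex of the two partners; unless something else is named they are given in electronic energy, in the gas phase, at B3LYP-D3(BJ)/def2-SVP.

Now walk along the path from the reactant end. The place to stop and look is the top of the profile, and the thing to look at there is the pair of new contacts, the one at the carbonyl carbon and the one at the methylene end. The calculation finds that at 44% of the stretch of the path in which the bonds change the electronic energy at B3LYP-D3(BJ)/def2-SVP in the gas phase is 27.7 kcal/mol above the complex of the two partners, with C7-C5 at 1.74 Å (bond order 0.61), C8-C4 at 2.54 Å (0.30). This point is the saddle point itself, and the calculation gives a barrier of 27.7 kcal/mol in electronic energy above the complex of the two partners at B3LYP-D3(BJ)/def2-SVP in the gas phase. On the same geometries, the second method gives a barrier of 31.9 kcal/mol in electronic energy above the complex of the two partners at ωB97M-V/def2-TZVP//B3LYP-D3(BJ)/def2-SVP in the gas phase.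

Past the top, keep your eye on the same two contacts, and above all on the methylene end and its alkene partner. What do their distances and bond orders look like on the product side of the path? The calculation finds that at 74% of the stretch of the path in which the bonds change the electronic energy at B3LYP-D3(BJ)/def2-SVP in the gas phase is 16.3 kcal/mol above the complex of the two partners, with C7-C5 at 1.55 Å (bond order 0.88), C8-C4 at 2.17 Å (0.70).

Compare the two stops for yourself, contact by contact. That leaves your question about the sequence of the two ring bonds, and the calculation finds that along the path C8-C4 lags behind C7-C5.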